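`C/[N+:2]([CH2-:7])=[CH:1]\C.CC[C:8]#[C:6]C`

Two bonds have to be made, C1-C8 and C7-C6, and neither exists on the left of the drawing. No bond has to be cut outright, but C1-N2 drops to a single bond, and C8-C6, triple on the left, stands as a double bond on the right. Take none of that from a description; read it from the reaction as drawn, `C/[N+:2]([CH2-:7])=[CH:1]\C.CC[C:8]#[C:6]C>>CC[C:8]1=[C:6](C)[CH2:7][N:2](C)[C@H:1]1C`. The step drawn here, read from left to right, is a 1,3-dipolar cycloaddition of an azomethine ylide to an alkyne.

Check the atoms one by one. N2 carries a methyl group and a formal positive charge. C7 is a methylene end with a formal negative charge, joined to N2 by a single bond. C1 carries a methyl group and a hydrogen and is joined to N2 by a double bond. In the other partner, C8 bears an ethyl group and C6 a methyl group. On the right, C1, N2, C7, C6 and C8 make up a five-membered ring, with C8 joined to C1 and C6 joined to C7. The ethyl group stays on C8 and the methyl group on C6, and N2 and C7 carry no formal charge there. C1 is a stereocentre on the right.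

The drawing can be pressed no further: it gives no heights and no distances. Here the level is B3LYP-D3(BJ)/def2-SVP in the gas phase, energies are told in electronic energy and a barrier is measured from the complex of the two partners, save where something else is named. The bond orders are of Wiberg's kind, in the IAO basis.

Now take the atoms that have to meet. How far apart do C1 and C8 stand on the climb, and C7 and C6? 25% into the stretch of the path in which the bonds change, the electronic energy at B3LYP-D3(BJ)/def2-SVP in the gas phase stands at 4.4 kcal/mol above the complex of the two partners; C1-C8 is 2.61 Å long (bond order 0.14), C7-C6 is 2.58 Å long (0.15).

Where does the transition state lie? The transition state lies at 30% of the stretch of the path in which the bonds change. How high is it? The calculation gives a 4.5 kcal/mol barrier at B3LYP-D3(BJ)/def2-SVP in the gas phase, in electronic energy, above the complex of the two partners. Beside it stands a 5.5 kcal/mol barrier at ωB97M-V/def2-TZVP//B3LYP-D3(BJ)/def2-SVP in the gas phase, in electronic energy, above the complex of the two partners.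

How far have the bond changes come at that point? Judged by how far the bond changes have come at the transition state, 18% on average (under 40% early, over 60% late), the transition state is early; the per cent of the stretch says where it lies on the way, which is another measure. The path has a single stage.

Back to the atoms. How long are C1-C8 and C7-C6 beyond the saddle point? 50% into the stretch of the path in which the bonds change, the electronic energy at B3LYP-D3(BJ)/def2-SVP in the gas phase stands at 0.3 kcal/mol above the complex of the two partners; C1-C8 is 2.33 Å long (bond order 0.39), C7-C6 is 2.23 Å long (0.43). Careful: at 50% of that stretch the path is not yet at its end: the energy there lies 73.2 kcal/mol above the minimum at the product end of the path. Next comes a -72.9 kcal/mol reaction energy at B3LYP-D3(BJ)/def2-SVP in the gas phase, in electronic energy, between the minima at the two ends of the path.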